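A: Start at the reactant end of the path, with `N#C[C-:4]([N+:6](c1ccccc1)=[CH2:5])[C:9](C1OCCO1)=[O:8]`. C4 carries the formal negative charge and the cyano group. N6 carries the formal positive charge and the phenyl group, and it is double-bonded to C5, a methylene end.

B: And C9?

A: C9 is bonded to C4, double-bonded to O8, and carries a ring with two oxygens.

B: Show me the whole step.

A: As drawn, it is `N#C[C-:4]([N+:6](c1ccccc1)=[CH2:5])[C:9](C1OCCO1)=[O:8]>>N#C[C:4]1=[C:9](C2OCCO2)[O:8][CH2:5][N:6]1c1ccccc1`.

B: What do you call it?

A: The step drawn here, read from left to right, is a ring closure of an acyl azomethine ylide to a 4-oxazoline.

B: Which bonds have to change?

A: C5-O8 forms. C4-C9 rises to a double bond. N6-C5 drops to a single bond, and C9-O8 drops to a single bond.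

B: What does the drawing give on the right-hand side?

A: The product `N#C[C:4]1=[C:9](C2OCCO2)[O:8][CH2:5][N:6]1c1ccccc1` carries a new five-membered ring and no formal charges. Its ring atoms are C4, C9, O8, C5 and N6.

B: Do the substituents move?

A: The cyano group stays on C4, the phenyl group stays on N6, and the ring with two oxygens stays on C9.

B: Then we need terms for the numbers.

A: Agreed. The level is B3LYP-D3(BJ)/def2-SVP in the gas phase, the energies are given in electronic energy and a barrier is counted from the minimum at the reactant end of the path, unless something else is named. By bond order is meant the Wiberg bond order in the IAO basis, by charge the IAO charge.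

B: How far apart are C5 and O8 partway up the climb, and what is the energy there?

A: At 24% of the stretch of the path in which the bonds change, the electronic energy at B3LYP-D3(BJ)/def2-SVP in the gas phase is 5.9 kcal/mol above the minimum at the reactant end of the path, with C5-O8 at 2.20 Å (bond order 0.25).

B: Where does the transition state lie?

A: The transition state is reached at 40% of the stretch of the path in which the bonds change.

B: How high is that barrier?

A: The climb comes out as a barrier that comes to 6.6 kcal/mol above the minimum at the reactant end of the path, in electronic energy at B3LYP-D3(BJ)/def2-SVP in the gas phase. Beside it stands a barrier that comes to 5.3 kcal/mol above the minimum at the reactant end of the path, in electronic energy at ωB97M-V/def2-TZVP//B3LYP-D3(BJ)/def2-SVP in the gas phase.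

B: Is the transition state early or late?

A: Early or late is judged here by the bond order: the forming bond has come 35% of its way at the transition state (early under 40%, late over 60%), which makes it early; the place on the way, in per cent of the stretch, is a second measure.

B: Where does C5-O8 reach the midpoint of its change?

A: C5-O8 reaches half of its change at 51% of the stretch of the path in which the bonds change.

B: And what does C5-O8 look like on the descent, beyond the transition state?

A: At 74% of the stretch of the path in which the bonds change, the electronic energy at B3LYP-D3(BJ)/def2-SVP in the gas phase is 1.3 kcal/mol below the minimum at the reactant end of the path, with C5-O8 at 1.57 Å (bond order 0.80). From the point at 74% of that stretch the energy has 4.8 kcal/mol yet to fall to the minimum at the product end of the path. The calculation gives a reaction energy that comes to -6.1 kcal/mol between the minima at the two ends of the path, in electronic energy at B3LYP-D3(BJ)/def2-SVP in the gas phase.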